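`CO[C:5](=[O:7])[N-:8][N+:4]#[C:2]c1cccc(F)c1`

At the reactant end of the path the molecule is an open chain ending in a benzene ring. Reading along it, a methoxycarbonyl group sits on N8, N8 is bonded to N4, and N4 is triply bonded to C2, which carries a phenyl ring with one fluorine on it. The carbonyl carbon of the methoxycarbonyl group is C5 and its carbonyl oxygen is O7. N8 has a formal minus charge and N4 a formal plus charge, so the molecule is neutral overall, with the two charges on neighbouring atoms.

The whole change is `CO[C:5](=[O:7])[N-:8][N+:4]#[C:2]c1cccc(F)c1>>CO[c:5]1[o:7][c:2](-c2cccc(F)c2)[n:4][n:8]1`.

As drawn, from left to right, this step is a ring closure of an N-acyl nitrile imine to a 1,3,4-oxadiazole. The ring closes through the carbonyl oxygen of the alkoxycarbonyl group on nitrogen, not through that group's alkoxy oxygen.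

Lay the two sides next to each other and the bookkeeping is plain. One new bond is drawn, C2-O7. It ties the carbonyl oxygen to the carbon that carries the fluorophenyl ring. Count around the product and the new ring has five members. Going around it, the atoms are O7, C2, N4, N8 and C5. The methoxy group stays on C5 and the fluorophenyl ring stays on C2. In the product as drawn, C5-O7 drops to a single bond and N8-C5 rises to a double bond. C2-N4 starts as the triple bond of the chain and ends as a ring bond. The formal charges on N8 and N4 are gone on the right-hand side. One molecule goes in and one comes out, with the same atoms. What the structures leave open is the path between the two sides: what the step costs, and how much of C2-O7 exists at the top.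

Some groundwork for the path. Energies are given in electronic energy at B3LYP-D3(BJ)/def2-SVP in the gas phase and a barrier is counted from the minimum at the reactant end of the path, unless something else is named. Bond orders are Wiberg bond orders in the IAO basis.

The atoms to watch are C2 and O7. 3% of the way along the stretch of the path in which the bonds change, the electronic energy at B3LYP-D3(BJ)/def2-SVP in the gas phase lies 9.0 kcal/mol above the minimum at the reactant end of the path; C2-O7 measures 2.49 Å (bond order 0.09).

The path has a single stage. Where does the transition state lie? 37% of the stretch of the path in which the bonds change lies before the transition state. How far has C2-O7 come at the transition state? Early or late is judged here by the bond order: the forming bond has come 22% of its way at the transition state (early under 40%, late over 60%), which makes it early; the place on the way, in per cent of the stretch, is a second measure. How high is the transition state? The climb to it comes out as a barrier of 11.5 kcal/mol above the minimum at the reactant end of the path, in electronic energy at B3LYP-D3(BJ)/def2-SVP in the gas phase, beside a barrier of 9.3 kcal/mol above the minimum at the reactant end of the path, in electronic energy at ωB97M-V/def2-TZVP//B3LYP-D3(BJ)/def2-SVP in the gas phase.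

The bond to look at next is again C2-O7. 49% of the way along the stretch of the path in which the bonds change, the electronic energy at B3LYP-D3(BJ)/def2-SVP in the gas phase lies 10.8 kcal/mol above the minimum at the reactant end of the path; C2-O7 measures 2.05 Å (bond order 0.36). From the point at 49% of that stretch the energy has 29.7 kcal/mol yet to fall to the minimum at the product end of the path. The step as a whole comes out with a -18.9 kcal/mol reaction energy between the minima at the two ends of the path, in electronic energy at B3LYP-D3(BJ)/def2-SVP in the gas phase. B3LYP-D3(BJ)/def2-SVP puts this step's reaction energy too high: on the same geometries ωB97M-V/def2-TZVP gives -27.4 kcal/mol.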